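Start with what you can read off the drawing, `O=[c:7]1[o:1][c:3](-c2ccc(C3CCCC3)o2)[n:9][s:2]1>>O=[C:7]=[O:1].c1cc([C:3]#[N+:9][S-:2])oc1C1CCCC1`: which groups sit on the atoms that react? C3 carries a furan ring, bonded through the furan carbon next to the furan oxygen, and the other carbon next to that oxygen bears a cyclopentyl group. C7 carries a carbonyl oxygen, an atom without a label.

The step drawn here, read from left to right, is a loss of carbon dioxide from a 1,3,4-oxathiazol-2-one to a nitrile sulfide.

What is the ring on the left? It is a five-membered ring, and its atoms in sequence are C7, O1, C3, N9 and S2. C7 stands between O1 and S2, while C3 stands between O1 and N9. The reactant as drawn has no formal charges.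

Which bonds are gone on the product side? C3-O1 breaks. S2-C7 breaks as well. These two cuts open the ring at two places and divide it into two pieces.

And which bonds are new? No pair of atoms is bonded on the product side that was unbonded in the ring. What you see instead is a change in bond order. C7-O1 rises to a double bond, and C7, O1 and the carbonyl oxygen make up the carbon dioxide molecule. C3-N9 rises to a triple bond.

What does the other product look like? It is an open chain of C3, N9 and S2, with the furan substituent at the C3 end. N9 carries a formal positive charge, and S2 carries a formal negative charge.

The comparison is of electronic energies in the gas phase; a reaction energy is the difference between the separate, relaxed molecules of the two sides; one set of geometries, optimised at B3LYP-D3(BJ)/def2-SVP, serves both levels. At M06-2X/def2-TZVP this step's reaction energy is 16.9 kcal/mol; at ωB97M-V/def2-TZVP it is 21.5 kcal/mol: a shift of +4.6 kcal/mol. Within the class, over 261 counted steps, the median shift is +4.7 kcal/mol, with eight of ten between +4.4 kcal/mol and +5.0 kcal/mol; among those counted, this step lies inside that span. With a further step of this class in hand, add 4.7 kcal/mol to the value at M06-2X/def2-TZVP, and the result estimates its reaction energy at ωB97M-V/def2-TZVP, usually to within 0.3 kcal/mol, that span's farthest reach from its median; the margin is on the shift between the two levels alone, not on how accurate either level is. On this step: 16.9 kcal/mol plus 4.7 kcal/mol gives 21.6 kcal/mol; at ωB97M-V/def2-TZVP the calculation gives 21.5 kcal/mol; 0.1 kcal/mol apart, inside the margin.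

How often such an estimate holds was counted on some computed cases of the class; for further cases it may hold less often.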